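The question: for the reaction `C[C:1]1=[C:5](c2ccoc2)[CH2:4][C:6](=[O:9])[CH2:7]1>>C[C:1]([C:5](c1ccoc1)=[CH2:4])=[CH2:7].[C-:6]#[O+:9]`, which bonds change between the labelled atoms, and what barrier does the step carry?

The carbonyl carbon C6 carries the ketone oxygen O9 and has a methylene group on each side, C4 and C7. Next to C4 stands C5, which bears a furan ring, joined through a ring carbon that has no bond to the furan oxygen. Next to C7 stands C1, which bears a methyl group. C1 and C5 are joined by the one double bond of the carbon ring. The step drawn here, read from left to right, is a cheletropic loss of carbon monoxide from a cyclic ketone to a diene.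

The reactant `C[C:1]1=[C:5](c2ccoc2)[CH2:4][C:6](=[O:9])[CH2:7]1` is a five-membered ring of carbon atoms with the furan ring as a substituent. The step breaks no bond of the furan ring or of the methyl group. Two bonds break, C4-C6 and C7-C6, both of them single bonds to the carbonyl carbon. Their loss opens the carbon ring and releases C6 and O9 as one molecule. No pair of atoms that is unbonded in the reactant is bonded in the products. C4-C5 rises to a double bond, C1-C7 rises to a double bond, and C5-C1 drops to a single bond. C6-O9 rises to a triple bond, with a formal negative charge on C6 and a formal positive charge on O9. The products are carbon monoxide `[C-]#[O+]` and the open-chain diene `[CH2:7]=[C:1](C)[C:5](=[CH2:4])c1ccoc1`, in which C4 and C7 are now terminal methylene carbons.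

Gas phase, electronic energies, barriers from the reactant at its lowest located minimum; the geometries come from B3LYP-D3(BJ)/def2-SVP. Between B3LYP-D3(BJ)/def2-SVP and ωB97M-V/def2-TZVP this step's barrier moves by +1.7 kcal/mol: from 57.1 kcal/mol to 58.8 kcal/mol. Eight of ten of the 378 steps of its class computed alike show a move between +1.2 kcal/mol and +3.4 kcal/mol, with a median of +2.5 kcal/mol: this step lies inside that span. For a next step of this class computed alike: add the class's median to the barrier at B3LYP-D3(BJ)/def2-SVP and allow for 1.3 kcal/mol: so near the sum came to the barrier at ωB97M-V/def2-TZVP in eight of ten or more of these steps. Held against this step: the sum, 59.6 kcal/mol, lies 0.8 kcal/mol from the barrier at ωB97M-V/def2-TZVP, 58.8 kcal/mol: inside the allowance.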